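In the reaction `N[CH:8]1[O:3][CH2:5][CH2:1]1>>N[CH:8]=[CH2:1].[O:3]=[CH2:5]`, an amino group sits on the reacting atom C8, and C8 is also bonded to the ring oxygen O3. A carbon-carbon bond breaks, a carbon-oxygen bond breaks, a carbon-carbon single bond becomes a double bond and a carbon-oxygen single bond becomes a double bond: this pattern the step shares with the other members of its class, steps that start from one molecule, all from two public data sets, all recomputed alike. Membership goes by the changing bonds and by which of them share an atom, not by what else the molecule bears; the largest member has 9 non-hydrogen atoms. The reactant is an oxetane, a saturated four-membered ring of three carbons and one oxygen, with the amino group as its single substituent. O3 links C8 to C5, and C1 links C5 back to C8, so all four ring atoms are reacting atoms. C8 bears the amino nitrogen and one hydrogen, C1 and C5 are methylene carbons with two hydrogens each, and O3 bears no hydrogen. C5-C1 breaks and C8-O3 breaks; these two bonds lie opposite each other in the ring and share no atom. Of the remaining two ring bonds, C8-C1 rises to a double bond and C5-O3 rises to a double bond. At the saddle point the reacting atoms form a ring of four atoms. The products are two separate molecules: vinylamine, with the amino nitrogen attached directly to the new double bond at C8 and a methylene end at C1, and formaldehyde, with C5 a carbon bearing two hydrogens and O3 a carbonyl oxygen. Geometries from B3LYP-D3(BJ)/def2-SVP; on them electronic energies in the gas phase, barriers from the minimum at the reactant end of the path. +2.4 kcal/mol: by so much this step's barrier moves from B3LYP-D3(BJ)/def2-SVP, 42.8 kcal/mol, to ωB97M-V/def2-TZVP, 45.2 kcal/mol. Its class, 99 steps computed alike, has a median of +3.8 kcal/mol for that change, with eight of ten from +1.7 kcal/mol to +5.4 kcal/mol: this step lies inside that span. Take the barrier at B3LYP-D3(BJ)/def2-SVP of a next step computed alike and add the median of its class; the barrier at ωB97M-V/def2-TZVP should lie within 2.1 kcal/mol of that: eight of ten or more of the counted steps lay inside. On this step itself the barrier at B3LYP-D3(BJ)/def2-SVP lies 2.4 kcal/mol from the one at ωB97M-V/def2-TZVP; the median added brings it to 46.6 kcal/mol, 1.4 kcal/mol away: within the allowance. The 99 steps counted include this step.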